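As drawn, `C/[C:2](N)=[N:6]\[C:7](C)=[CH:5]\C` is an open chain in which N6 links two unsaturated carbons. C2 carries a methyl group and an amino group and is double-bonded to N6. C7 carries a methyl group, is singly bonded to N6 and is double-bonded to C5, which bears one hydrogen and a methyl group. The two ends of this four-atom chain, C2 and C5, are not bonded in the reactant. In the product `C[C:2]1(N)[N:6]=[C:7](C)[CH:5]1C` they are, so a four-membered ring has closed.

The drawn structures fix the bookkeeping. C2-C5 forms. C7-C5 drops to a single bond. C7-N6 rises to a double bond. C2-N6 drops to a single bond. At the saddle point the reacting atoms form a ring of four atoms. C2 ends as a saturated carbon that holds the methyl group, the amino group, N6 and C5.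

How high is the climb to this saddle point, and how does the number respond when the level is changed while the geometries are kept? A convention is needed for that discussion: the level is B3LYP-D3(BJ)/def2-SVP in the gas phase and the energies are given in electronic energy, unless something else is named; a barrier is counted from the minimum at the reactant end of the path.

For the ring closure the optimised structures yield a barrier of 37.2 kcal/mol in electronic energy above the minimum at the reactant end of the path at B3LYP-D3(BJ)/def2-SVP in the gas phase. Between the open chain and the ring there is a 14.0 kcal/mol reaction energy in electronic energy between the minima at the two ends of the path at B3LYP-D3(BJ)/def2-SVP in the gas phase.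

What remains of these values at the other levels? With the same basis set, the single points give a barrier of 37.6 kcal/mol in electronic energy above the minimum at the reactant end of the path at B3LYP/def2-SVP//B3LYP-D3(BJ)/def2-SVP in the gas phase. Set against the starting value, going from B3LYP-D3(BJ)/def2-SVP to B3LYP/def2-SVP//B3LYP-D3(BJ)/def2-SVP, in electronic energy in the gas phase, moves the barrier, counted from the minimum at the reactant end of the path, by 0.5 kcal/mol, which counts as about the same. The accompanying value for the ring closure is a 14.7 kcal/mol reaction energy in electronic energy between the minima at the two ends of the path at B3LYP/def2-SVP//B3LYP-D3(BJ)/def2-SVP in the gas phase.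

Next in the series comes a barrier of 37.7 kcal/mol in electronic energy above the minimum at the reactant end of the path at M06-2X/def2-TZVP//B3LYP-D3(BJ)/def2-SVP in the gas phase. In this case, going from B3LYP-D3(BJ)/def2-SVP to M06-2X/def2-TZVP//B3LYP-D3(BJ)/def2-SVP, in electronic energy in the gas phase, moves the barrier, counted from the minimum at the reactant end of the path, by 0.6 kcal/mol, which counts as about the same. Alongside it stands a 10.7 kcal/mol reaction energy in electronic energy between the minima at the two ends of the path at M06-2X/def2-TZVP//B3LYP-D3(BJ)/def2-SVP in the gas phase.

The remaining level returns a barrier of 35.8 kcal/mol in electronic energy above the minimum at the reactant end of the path at ωB97M-V/def2-TZVP//B3LYP-D3(BJ)/def2-SVP in the gas phase. It also returns an 8.1 kcal/mol reaction energy in electronic energy between the minima at the two ends of the path at ωB97M-V/def2-TZVP//B3LYP-D3(BJ)/def2-SVP in the gas phase. For the climb, going from B3LYP-D3(BJ)/def2-SVP to ωB97M-V/def2-TZVP//B3LYP-D3(BJ)/def2-SVP, in electronic energy in the gas phase, lowers the barrier, counted from the minimum at the reactant end of the path, by 1.3 kcal/mol.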